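Look at the step as drawn: `c1ccc([C:4]#[N+:5][CH2-:7])cc1.C[C:6]#[C:8]CC#N>>C[C:6]1=[C:8](CC#N)[C:4](c2ccccc2)=[N:5][CH2:7]1`. What sits on the reacting atoms? On the left, C4 carries a phenyl ring and is bound to N5, which bears the formal positive charge. N5 is bound to C7, a methylene end with the formal negative charge. In the other molecule, C6 carries a methyl group, and C8 carries a methylene that bears a cyano group.

Which bonds must form? C4-C8 and C7-C6 are the two new bonds, and a ring of five atoms closes. The atoms C6 and C8 are joined by a triple bond on the left and by a double bond in the ring on the right, and so are C4 and N5. As drawn, from left to right, this step is a 1,3-dipolar cycloaddition of a nitrile ylide to an alkyne.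

So what is open? How high is the barrier to this step? How much energy separates the two sides? And how far do those numbers differ from level to level for this one saddle point?

You need to know where the geometries come from. The saddle point and the minima on both sides were optimised at B3LYP-D3(BJ)/def2-SVP in the gas phase, and every other level here is a single point on those geometries. Unless something else is named, an energy here is an electronic energy at B3LYP-D3(BJ)/def2-SVP in the gas phase and a barrier is counted from the separated molecules.

What does the geometry's own level give? The calculation finds a 5.1 kcal/mol barrier above the separated molecules, in electronic energy at B3LYP-D3(BJ)/def2-SVP in the gas phase. For the step as a whole, it has a -92.1 kcal/mol reaction energy between the separate, relaxed molecules of the two sides, in electronic energy at B3LYP-D3(BJ)/def2-SVP in the gas phase.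

Now take the level that shares its basis set with the geometry's own level, and change the functional. What do you get? Single points there yield a 4.5 kcal/mol barrier above the separated molecules, in electronic energy at PBE0-D3(BJ)/def2-SVP//B3LYP-D3(BJ)/def2-SVP in the gas phase. The same single points yield a -102.5 kcal/mol reaction energy between the separate, relaxed molecules of the two sides, in electronic energy at PBE0-D3(BJ)/def2-SVP//B3LYP-D3(BJ)/def2-SVP in the gas phase. From B3LYP-D3(BJ)/def2-SVP to PBE0-D3(BJ)/def2-SVP//B3LYP-D3(BJ)/def2-SVP the barrier, counted from the separated molecules, moves by 0.6 kcal/mol: the two values count as about the same; both barriers are in electronic energy in the gas phase.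

What remains? The last level has another functional and another basis set as well. On the same saddle point, the single points yield a 9.0 kcal/mol barrier above the separated molecules, in electronic energy at M06-2X/def2-TZVP//B3LYP-D3(BJ)/def2-SVP in the gas phase. For the two sides of the step, they yield a -90.4 kcal/mol reaction energy between the separate, relaxed molecules of the two sides, in electronic energy at M06-2X/def2-TZVP//B3LYP-D3(BJ)/def2-SVP in the gas phase. From B3LYP-D3(BJ)/def2-SVP to M06-2X/def2-TZVP//B3LYP-D3(BJ)/def2-SVP the barrier, counted from the separated molecules, rises by 3.9 kcal/mol; both barriers are in electronic energy in the gas phase.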